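Let us begin with what stands on the board. We draw the first reaction as `C[N+:2](=[CH2:8])[CH2-:9].COC(=O)C[C:4](C)=[CH2:6]>>COC(=O)C[C@:4]1(C)[CH2:9][N:2](C)[CH2:8][CH2:6]1`. The dipole `[CH2:8]=[N+:2]([CH2-:9])C` has two methylene ends, C8 and C9, both on N2, and N2 also carries a methyl group. The alkene `[CH2:6]=[C:4](C)CC(=O)OC` has a bare methylene end at C6, while C4 bears a methyl group and a (methoxycarbonyl)methyl group. For the second reaction we keep the dipole and swap only the alkene, writing `[CH2:6]=[C:4](C)CCC`, where a propyl group takes that place on C4. Two bonds form in each reaction, C8-C6 and C9-C4. C6-C4 drops to a single bond and C8-N2 drops to a single bond. The product `COC(=O)C[C@@:4]1(C)[CH2:6][CH2:8][N:2](C)[CH2:9]1` holds a ring of five atoms, with N2 among them.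

So the one change sits on C4, an atom that gains a bond. Each group reaches C4 through a methylene, and in the first member the ester group stands on that methylene.

The forecaster reasoned that the filled orbital of the dipole would feed the empty orbital of the alkene. It expected the ester group to pull electron density from C4 and to lower that empty orbital a little. The propyl group should do the opposite as a mild donor. The forecaster also pictured a weak electrostatic contact between the carbonyl oxygen and the dipole at the transition state. A propyl chain would have no such contact. The forecaster concluded that the (methoxycarbonyl)methyl member should have the lower barrier, and it guessed a size for the gap.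

The setting, unless another is named: electronic energy, ωB97M-V/def2-TZVP//B3LYP-D3(BJ)/def2-SVP, the gas phase, with a barrier measured from the separated molecules. Now the order of the two members. The blind forecast that the (methoxycarbonyl)methyl member would have the lower barrier holds: the barrier in electronic energy above the separated molecules at ωB97M-V/def2-TZVP//B3LYP-D3(BJ)/def2-SVP in the gas phase for the propyl member, 2.3 kcal/mol, is higher than that for the (methoxycarbonyl)methyl member, 0.8 kcal/mol. The blind forecast of 1.2 kcal/mol for the gap by which the (methoxycarbonyl)methyl member would lie below the other, both barriers taken in electronic energy above the separated molecules at ωB97M-V/def2-TZVP//B3LYP-D3(BJ)/def2-SVP in the gas phase, came out 0.3 kcal/mol too small, which counts as a hit. On our energy axis, the barrier in electronic energy above the separated molecules at ωB97M-V/def2-TZVP//B3LYP-D3(BJ)/def2-SVP in the gas phase of the propyl member lies 1.5 kcal/mol above that of the (methoxycarbonyl)methyl member.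

We turn to the transition states and their two new bonds. The charges are IAO charges and the bond orders are of Wiberg's kind, in the IAO basis, at B3LYP-D3(BJ)/def2-SVP. The group sits on C4. The bond to ask about next is C9-C4, beside its partner C8-C6. For the ester member, at the transition state of the (methoxycarbonyl)methyl member, C8-C6 and C9-C4 are about equally far along. Turning to the other member, C8-C6 and C9-C4 are about equally far along at the transition state of the propyl member.

Where on the path do the two saddle points stand? The transition state is early in both members. What of the four reacting carbons and the evenness of the bond changes? The two members are about the same in the mean share of their change in bond order that the two forming bonds have made, the charge on C8, the charge on C9, the charge on C6, the charge on C4 and the synchronicity, all at the transition state.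

Now the far end of the step, at the drawn rings. The reaction energy in electronic energy between the separate, relaxed molecules of the two sides at ωB97M-V/def2-TZVP//B3LYP-D3(BJ)/def2-SVP in the gas phase for the (methoxycarbonyl)methyl member, -75.2 kcal/mol, is lower than that for the propyl member, -72.0 kcal/mol. We finish by setting the barriers side by side once more: the barrier in electronic energy above the separated molecules at B3LYP-D3(BJ)/def2-SVP in the gas phase for the (methoxycarbonyl)methyl member, -2.6 kcal/mol, is lower than that for the propyl member, -0.8 kcal/mol.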